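`COc1cccc[c:3]1[O:4][C:7](SC)=[S:5]`

A: On the benzene ring, C3 carries O4, and the ring carbon next to C3 carries a methoxy group. O4 links C3 to C7. C7 has a double bond to S5 and also bears a methylthio group.

B: How far is S5 from C3 in that drawing?

A: Three bonds: C3-O4, O4-C7 and C7-S5. Here is the whole step: `COc1cccc[c:3]1[O:4][C:7](SC)=[S:5]>>COc1cccc[c:3]1[S:5][C:7](SC)=[O:4]`.

A: As drawn, from left to right, this step is a 1,3 shift of an aryl group from oxygen to sulfur in O-aryl thiono compounds.

B: Which bonds must change, going by the two drawings?

A: C3-S5 is the new bond, and C3-O4 breaks. O4-C7 rises to a double bond, and C7-S5 drops to a single bond. The methoxy group stays on its ring carbon, and the methylthio group stays on C7. In the product, S5 is bonded to C3 and C7, and O4 is bonded to C7 alone.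

B: Where does the geometry of this step come from?

A: The saddle point and the minima on both sides were optimised at B3LYP-D3(BJ)/def2-SVP. The other two levels, B3LYP/6-31G(d) and B3LYP-D3(BJ)/def2-TZVP, are single points on those geometries.

B: Then I have three questions. What does going to each of those levels do to the barrier? How high is the barrier at each level? And what separates the reactant from the product at each?

A: The setting, unless another is named: electronic energy, B3LYP-D3(BJ)/def2-SVP, the gas phase, with a barrier measured from the reactant at its lowest located minimum.

B: Take the shifts before the barriers. What happens on going to B3LYP/6-31G(d)?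

A: From B3LYP-D3(BJ)/def2-SVP to B3LYP/6-31G(d)//B3LYP-D3(BJ)/def2-SVP the barrier, counted from the reactant at its lowest located minimum, moves by 0.9 kcal/mol: the two values count as about the same; both barriers are in electronic energy in the gas phase.

B: And on going to B3LYP-D3(BJ)/def2-TZVP?

A: From B3LYP-D3(BJ)/def2-SVP to B3LYP-D3(BJ)/def2-TZVP//B3LYP-D3(BJ)/def2-SVP the barrier, counted from the reactant at its lowest located minimum, falls by 2.3 kcal/mol; both barriers are in electronic energy in the gas phase.

B: Now the barriers themselves, in that same order, with the level of the geometry at the head.

A: Level after level on the same structures (the saddle point and the minima on both sides, from B3LYP-D3(BJ)/def2-SVP), the barrier in electronic energy above the reactant at its lowest located minimum in the gas phase reads 41.5 kcal/mol at B3LYP-D3(BJ)/def2-SVP, 40.6 kcal/mol at B3LYP/6-31G(d) and 39.2 kcal/mol at B3LYP-D3(BJ)/def2-TZVP.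

B: Those are all readings of one saddle point. Now for the two ends of the step, taken in the same order.

A: The step from `COc1ccccc1OC(=S)SC` to `COc1ccccc1SC(=O)SC` carries a -14.3 kcal/mol reaction energy at B3LYP-D3(BJ)/def2-SVP in the gas phase, in electronic energy, between the reactant and the product, each at its lowest located minimum.

B: And the next one?

A: Next comes a -12.7 kcal/mol reaction energy at B3LYP/6-31G(d)//B3LYP-D3(BJ)/def2-SVP in the gas phase, in electronic energy, between the reactant and the product, each at its lowest located minimum.

B: That leaves the last single point.

A: There the calculation has a -16.5 kcal/mol reaction energy at B3LYP-D3(BJ)/def2-TZVP//B3LYP-D3(BJ)/def2-SVP in the gas phase, in electronic energy, between the reactant and the product, each at its lowest located minimum.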